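The question is what barrier this step has in two kinds of calculation, where it stands among the steps of its class, and what to allow for on a next step of that class. In the reactant `C[C:6](=O)[CH2:2][N:1]=[O:4]`, the methylene carbon C2 stands between a nitroso group, with N1 double-bonded to O4, and an acetyl group, whose carbonyl carbon C6 bears a methyl group and its own oxygen; the product is `C[C:6](=O)[N+:1]([O-:4])=[CH2:2]`. In this step a carbon-nitrogen bond forms, a carbon-carbon bond breaks, a carbon-nitrogen single bond becomes a double bond and a nitrogen-oxygen double bond becomes a single bond; the steps of its class, steps that start from one molecule, taken from a public data set and computed anew, all share this pattern of bonds between the same elements. In the steps of one class the same bonds change and the same ones share an atom; the members have at most 9 non-hydrogen atoms. Here C6-N1 forms and C2-C6 breaks, while C2-N1 rises to a double bond and N1-O4 drops to a single bond. N1 stands in three of the four changing bonds, C2 and C6 in two each, and O4 in one. At the saddle point, three of the four labelled atoms form a ring and the other labelled atom lies outside it. What is new in the product is the acetyl group on N1, which now bears a formal positive charge; O4 bears a formal negative charge, and C2 is a methylene end. Counted from the minimum at the reactant end of the path: electronic energies, gas phase, geometries from B3LYP-D3(BJ)/def2-SVP throughout. This step's barrier reads 32.1 kcal/mol at B3LYP-D3(BJ)/def2-SVP and 36.4 kcal/mol at ωB97M-V/def2-TZVP, a move by +4.3 kcal/mol. That move has a median of +4.0 kcal/mol in its class (33 steps computed alike) and runs from +2.6 kcal/mol to +5.7 kcal/mol in eight of ten: this step lies inside that span. For a next step of this class computed alike, add the class's median to its barrier at B3LYP-D3(BJ)/def2-SVP and allow 1.7 kcal/mol either way for the barrier at ωB97M-V/def2-TZVP: the sum lay that near in eight of ten or more of the steps counted. Left as it stands, this step's 32.1 kcal/mol at B3LYP-D3(BJ)/def2-SVP lies 4.3 kcal/mol from its barrier at ωB97M-V/def2-TZVP; once the median is added the distance is 0.3 kcal/mol (the sum: 36.1 kcal/mol): within the allowance. This step is itself among the 33 steps counted.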